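We begin with what the forecaster has on the board, which is the drawing of the step and nothing from the calculation: `c1cccc(c1C(O/N=C(/[c:4]1[cH:1][c:3]2OC(C)(Oc2cc1)C)Cn1cncc1)=O)Br.[CH3:9]>>O1C(C)(OC2=CC=[C:4](/C(Cn3ccnc3)=N/OC(=O)c3c(cccc3)Br)[C@@H:1]([C:3]12)[CH3:9])C`. In kind, the step is an attack of a small carbon radical on a ring carbon of a six-membered aromatic ring. Let us read the drawing together. C9 is the carbon of the methyl radical. C1 is a ring carbon with one hydrogen, and its ring neighbours are C3, which carries a ring oxygen, and C4, which carries the side chain with the carbon-nitrogen double bond. C1-C9 forms. In the product C1 bears the methyl group and its hydrogen, and C1-C3 and C4-C1 are single bonds. The forecaster has these structures, but it has no energy and no length.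

What would somebody with only this drawing say about the height of the step? The forecaster reasoned from methyl addition to plain benzene as its yardstick. It reasoned that such a barrier should reflect the partial loss of aromatic stabilisation, offset by the strong new carbon-carbon bond. It expected spin at C4 to delocalise onto the carbon-nitrogen double bond. That acceptor should suit a nearly nucleophilic radical. Spin at C3 should gain some extra stabilisation from the oxygen lone pair. The electron-rich dioxole ring should slightly oppose such a radical. The position between two substituents should add a small penalty. Long-range attraction between the substrate and the radical might trim the barrier slightly. The forecaster concluded that the barrier should sit slightly below the benzene value.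

And the new bond? The forecaster expected a clearly exothermic addition. It reasoned that the transition state should then be early. It expected C1-C9 to remain long there.

Now we turn to the calculation. For everything below, barriers count from the separate molecules, in gas-phase electronic energy. Behind both geometries and energies stands a neural network potential, OrbMol v2.

How high is the step? We write up a barrier that comes to 5.7 kcal/mol. The blind guess of 7.5 kcal/mol for the barrier turned out 1.8 kcal/mol too high. For the step as a whole the board gets a -22.3 kcal/mol reaction energy between the isolated, relaxed molecules of the two sides. One initial conformer underlies the barrier.

Now the geometry, beginning with the two ring bonds at C1. The calculation finds C4-C1 at 1.41 Å at the path's start and C1-C3 at 1.36 Å at the path's start. The opposite side of the step has C4-C1 measuring 1.52 Å in the path's last minimum and C1-C3 at 1.48 Å in the path's last minimum, beside C1-C9 at 1.55 Å at the path's product end. The picture between them has C4-C1 at 1.43 Å at the transition state and C1-C3 at 1.39 Å at the saddle point. Its forming bond comes to C1-C9 at 2.23 Å in the transition structure. The guess of 2.28 Å for C1-C9 came out 0.05 Å too long. The potential was built to copy ωB97M-V in def2-TZVPD. The energy of the separated reactants was raised by four tenths of a kcal/mol, a correction fitted to DFT on similar steps.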